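In `O=C[C:1]([CH:3]=[CH2:4])=[CH2:2].Fc1cc(F)cc(C[CH:7]=[O:9])c1>>O=C[C:1]1=[CH:3][CH2:4][O:9][C@@H:7](Cc2cc(F)cc(F)c2)[CH2:2]1`, two bonds have to be made, C2-C7 and C4-O9, and no bond breaks outright. C7-O9 drops to a single bond. C2-C1 drops to a single bond, C3-C4 drops to a single bond, and C1-C3 rises to a double bond. What ring do you end up with? Walk from C1 through C3, C4, O9, C7 and C2 and back to C1, and you have counted six atoms, with the aldehyde group on C1 and the difluorophenylmethyl group on C7. As drawn, from left to right, this step is a hetero-Diels-Alder reaction of a diene with a heterodienophile.

The saddle point and the minima on both sides were optimised at B3LYP-D3(BJ)/def2-SVP in the gas phase. At that saddle point the reacting atoms form a ring of six atoms, and the shape is exo. Every other level you meet here is a single point on those optimised structures. Two questions are open for you. How high is the barrier at each level? And how far does the number differ from level to level?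

Unless something else is named, barriers are counted from the separated molecules and given in electronic energy, in the gas phase, at B3LYP-D3(BJ)/def2-SVP. Begin where the structures were found: the calculation gives a barrier of 17.0 kcal/mol in electronic energy above the separated molecules at B3LYP-D3(BJ)/def2-SVP in the gas phase. And the step as a whole? It comes with a reaction energy that comes to -33.0 kcal/mol in electronic energy between the separate, relaxed molecules of the two sides at B3LYP-D3(BJ)/def2-SVP in the gas phase.

Now the first single point. What barrier do you get? The saddle point carries a barrier of 25.2 kcal/mol in electronic energy above the separated molecules at B3LYP/6-31G(d)//B3LYP-D3(BJ)/def2-SVP in the gas phase. And the two sides of the reaction? Here you find a reaction energy that comes to -26.2 kcal/mol in electronic energy between the separate, relaxed molecules of the two sides at B3LYP/6-31G(d)//B3LYP-D3(BJ)/def2-SVP in the gas phase. How far is that barrier from your starting number? In electronic energy in the gas phase, the change from B3LYP-D3(BJ)/def2-SVP to B3LYP/6-31G(d)//B3LYP-D3(BJ)/def2-SVP raises the barrier, counted from the separated molecules, by 8.2 kcal/mol.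

On to the second single point, with another functional and another basis set. This time the saddle point carries a barrier of 22.1 kcal/mol in electronic energy above the separated molecules at ωB97X-D/6-311+G(d,p)//B3LYP-D3(BJ)/def2-SVP in the gas phase. For the two sides you have a reaction energy that comes to -33.6 kcal/mol in electronic energy between the separate, relaxed molecules of the two sides at ωB97X-D/6-311+G(d,p)//B3LYP-D3(BJ)/def2-SVP in the gas phase. And the distance from your starting number? In electronic energy in the gas phase, the change from B3LYP-D3(BJ)/def2-SVP to ωB97X-D/6-311+G(d,p)//B3LYP-D3(BJ)/def2-SVP raises the barrier, counted from the separated molecules, by 5.1 kcal/mol.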